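A: Start from `N#CC[C@@H:1]([C:6]#[CH:3])[O:2][CH:4]=[CH2:5]`. C1 is the carbon where the groups meet: it carries a hydrogen, the cyanomethyl arm, the alkyne carbon C6 and the ether oxygen O2. C6 is triply bonded to the terminal carbon C3. O2 leads on to the vinyl group, C4 and then the methylene end C5.

B: So the chain from C3 through C6, C1, O2 and C4 to C5 has an unsaturated carbon at each end. What changes?

A: The product is `N#CC[CH:1]=[C:6]=[CH:3][CH2:5][CH:4]=[O:2]`. C5-C3 forms and O2-C1 breaks. C4-O2 rises to a double bond, which makes the aldehyde. C1-C6 rises to a double bond as well. C5-C4 drops to a single bond.

B: And C6-C3 is drawn triple at the start and double in the allene. The cyanomethyl arm stays on C1 and takes no part in the bond changes. What shape does the saddle point have?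

A: At the saddle point the reacting atoms form a ring of six atoms. The geometries of the saddle point and of the minima on both sides were optimised at B3LYP-D3(BJ)/def2-SVP.

B: Then the open questions. How high is the barrier at the level that found the structures? How does the energy of the product compare with that of the reactant? What do other levels say on those same structures?

A: The convention comes ahead of any value: what follows is electronic energy at B3LYP-D3(BJ)/def2-SVP in the gas phase wherever nothing else is named, with each barrier counted from the reactant at its lowest located minimum. With that settled, the climb to the saddle point comes out as a barrier of 25.7 kcal/mol in electronic energy above the reactant at its lowest located minimum at B3LYP-D3(BJ)/def2-SVP in the gas phase.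

B: And across the whole step?

A: The calculation finds a reaction energy of -23.7 kcal/mol in electronic energy between the separate, relaxed molecules of the two sides at B3LYP-D3(BJ)/def2-SVP in the gas phase.

B: Now keep the same family of levels and take away the dispersion term.

A: On those geometries the result is a barrier of 28.1 kcal/mol in electronic energy above the reactant at its lowest located minimum at B3LYP/def2-SVP//B3LYP-D3(BJ)/def2-SVP in the gas phase. Against the geometry's own level, going from B3LYP-D3(BJ)/def2-SVP to B3LYP/def2-SVP//B3LYP-D3(BJ)/def2-SVP, in electronic energy in the gas phase, raises the barrier, counted from the reactant at its lowest located minimum, by 2.4 kcal/mol.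

B: Next the other small basis set, again with no dispersion term.

A: There the computed value is a barrier of 25.8 kcal/mol in electronic energy above the reactant at its lowest located minimum at B3LYP/6-31G(d)//B3LYP-D3(BJ)/def2-SVP in the gas phase. As for the shift, going from B3LYP-D3(BJ)/def2-SVP to B3LYP/6-31G(d)//B3LYP-D3(BJ)/def2-SVP, in electronic energy in the gas phase, moves the barrier, counted from the reactant at its lowest located minimum, by 0.1 kcal/mol, which counts as about the same.

B: Then back to the dispersion term, with the triple-zeta basis set.

A: For this one we have a barrier of 25.4 kcal/mol in electronic energy above the reactant at its lowest located minimum at B3LYP-D3(BJ)/def2-TZVP//B3LYP-D3(BJ)/def2-SVP in the gas phase, and going from B3LYP-D3(BJ)/def2-SVP to B3LYP-D3(BJ)/def2-TZVP//B3LYP-D3(BJ)/def2-SVP, in electronic energy in the gas phase, moves the barrier, counted from the reactant at its lowest located minimum, by 0.3 kcal/mol, which counts as about the same.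

B: Two range-separated levels remain. What do they do to this saddle point?

A: For the one with the small basis set, going from B3LYP-D3(BJ)/def2-SVP to ωB97X-D/def2-SVP//B3LYP-D3(BJ)/def2-SVP, in electronic energy in the gas phase, raises the barrier, counted from the reactant at its lowest located minimum, by 5.1 kcal/mol. For the one with the triple-zeta basis set, going from B3LYP-D3(BJ)/def2-SVP to ωB97M-V/def2-TZVP//B3LYP-D3(BJ)/def2-SVP, in electronic energy in the gas phase, raises the barrier, counted from the reactant at its lowest located minimum, by 4.6 kcal/mol.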